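At the reacting atoms this drawing shows a carbonyl oxide carbon held in a ring and a hydroxyl group on a benzylic methylene: `C1C[C:4](=[O+:2][O-:5])C1.Brc1ccc(C[OH:7])cc1>>Brc1ccc(C[O:7][C:4]2([O:2][OH:5])CCC2)cc1`. As drawn, from left to right, this step is an addition of the O-H bond of a single water or alcohol molecule across a carbonyl oxide, computed in the gas phase.

The carbonyl oxide `[O-:5][O+:2]=[C:4]1CCC1` is built on a ring of four carbons. One of these, C4, is doubly bonded to O2, and its two other neighbours are ring methylene carbons, leaving C4 with no hydrogen. O2 carries the formal plus charge and is bonded to the end oxygen O5, which carries the formal minus charge and has no other neighbour. The alcohol `[OH:7]Cc1ccc(Br)cc1` is a benzene ring with bromine at one position and, para to it, a methylene group carrying the hydroxyl group. In that hydroxyl group O7 holds H7, and the other neighbour of O7 is the methylene carbon.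

The right-hand side is one neutral molecule, `[OH:5][O:2][C:4]1([O:7]Cc2ccc(Br)cc2)CCC1`. Two bonds are new there: C4-O7 joins the benzylic oxygen to the ring carbon, and O5-H7 caps the end oxygen. One bond is gone: O7-H7 breaks, with H7 passing to O5. C4-O2 drops to a single bond, and the formal charges on O2 and O5 are gone from the drawing. C4 now carries two oxygens beside its two ring neighbours. O7 is an ether oxygen between C4 and the benzylic methylene, and O2 links C4 to O5 in a hydroperoxide group.

Electronic energies in the gas phase are used throughout; by reaction energy is meant the difference between the separate, relaxed molecules of the two sides; both levels are run on one set of geometries, from B3LYP-D3(BJ)/def2-SVP. This step's reaction energy is -52.3 kcal/mol at M06-2X/def2-TZVP and -51.5 kcal/mol at ωB97M-V/def2-TZVP, a shift of +0.8 kcal/mol. Among the 124 steps counted for this class, shifts run from +0.6 kcal/mol to +2.2 kcal/mol in eight cases of ten, with a median of +1.6 kcal/mol; this step, one of those counted, lies inside that span. On a further step of the class, the reaction energy at ωB97M-V/def2-TZVP is estimated as the one at M06-2X/def2-TZVP plus 1.6 kcal/mol, give or take 1.0 kcal/mol (how far that span reaches from its median); it is the shift's spread that the margin measures: how near either level comes to the true value is another matter; in this class the margin exceeds half of the median shift (1.0 kcal/mol against 1.6 kcal/mol): eight of ten counted steps shift the same way, by anything from +0.6 kcal/mol to +2.2 kcal/mol, so the rule gives the direction rather than the size. On this step: -52.3 kcal/mol plus 1.6 kcal/mol gives -50.7 kcal/mol, where ωB97M-V/def2-TZVP gives -51.5 kcal/mol, a gap of 0.8 kcal/mol, inside the margin; without the median shift the gap is the same, 0.8 kcal/mol.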